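What has to happen to the bonds in `C[Si](C)(C)[C:2]([CH2:8][SiH:1](C)C)=[O:5]>>C[Si](C)(C)[C:2](=[CH2:8])[O:5][SiH:1](C)C`, and how far does the barrier of this step depend on the kind of calculation?

The bond to be made is Si1-O5, and the bond to be broken is Si1-C8. As drawn, from left to right, this step is a 1,3-shift of a silyl group from carbon to oxygen.

Start with the reactant, `C[SiH:1](C)[CH2:8][C:2](=[O:5])[Si](C)(C)C`. It is a neutral open-chain molecule with a carbonyl group at its centre: C2 is doubly bonded to O5. C2 has two further neighbours, the silicon of a trimethylsilyl group and the methylene carbon C8. C8 bears two hydrogens and is bonded to Si1. Si1 is the silicon of a dimethylsilyl group: besides C8, it carries two methyl groups and one hydrogen. Read along the chain, the four reacting atoms run Si1, C8, C2, O5. Si1 and O5 stand at the two ends of that chain, and the reactant has no bond between them. O5 has C2 as its one neighbour.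

The trimethylsilyl group stands on C2 on both sides of the arrow, and the two methyl groups and the hydrogen stay on Si1. Two further bonds change their order, though neither is made or broken: C8-C2 rises to a double bond, and C2-O5 drops to a single bond.

What is new in the product, `[CH2:8]=[C:2]([O:5][SiH:1](C)C)[Si](C)(C)C`, is the oxygen-silicon link and the carbon-carbon double bond: O5 now bears both Si1 and C2, and C8 is a methylene end with C2 as its one heavy neighbour.

Counted from the reactant at its lowest located minimum: electronic energies, gas phase, geometries from B3LYP-D3(BJ)/def2-SVP throughout. At B3LYP/def2-SVP this step's barrier is 31.5 kcal/mol, at B3LYP-D3(BJ)/def2-SVP 33.0 kcal/mol: a move by +1.5 kcal/mol. Eight of ten of the 83 steps of its class computed alike show a move between +0.1 kcal/mol and +1.7 kcal/mol, with a median of +1.0 kcal/mol: this step lies inside that span. The barrier at B3LYP/def2-SVP with the class's median added came within 0.9 kcal/mol of the barrier at B3LYP-D3(BJ)/def2-SVP in eight of ten or more of these steps: allow for as much on a next step of the class. This step's own sum, 32.5 kcal/mol, misses its barrier at B3LYP-D3(BJ)/def2-SVP by 0.5 kcal/mol: within the allowance; with nothing added the two barriers lie 1.5 kcal/mol apart; this step is itself among the 83 steps counted.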